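`CC(=O)[C@H:4]([C:5]#[CH:6])[O:1][CH:3]=[CH2:7]`

At the saddle point of this step the bonds change within a ring of six atoms, O1, C3, C7, C6, C5 and C4, and the reaction as drawn is `CC(=O)[C@H:4]([C:5]#[CH:6])[O:1][CH:3]=[CH2:7]>>CC(=O)[CH:4]=[C:5]=[CH:6][CH2:7][CH:3]=[O:1]`. The reactant carries three functional groups around one stereocentre. C4 bears a hydrogen, an acetyl group, the alkyne carbon C5 and the ether oxygen O1. The alkyne runs from C5 to the terminal carbon C6, which holds one hydrogen. O1 is also bonded to C3, and C3 is doubly bonded to the methylene end C7. Read as a chain, the atoms run C7, C3, O1, C4, C5, C6, with an unsaturated bond at each end and the single bond O1-C4 in the middle. The two end atoms, C7 and C6, are separated by four atoms in the reactant. The product joins exactly these two ends and cuts the middle of the chain: C7-C6 forms and O1-C4 breaks in the same step. The four remaining bonds of the chain each change by one order. C3-O1 rises to a double bond, and C3 with O1 is now an aldehyde group. C7-C3 drops to a single bond, and C7 is a methylene group between C3 and C6. C4-C5 rises to a double bond and C5-C6 drops to a double bond, and the three carbons C4, C5 and C6 are an allene unit. No hydrogen moves: C4 and C6 keep one each, C3 keeps its one and C7 keeps its two. The acetyl group stays on C4, at one end of the allene. Reactant and product are isomers, one molecule in and one molecule out. How high a barrier stands between these two structures?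

Each number in a solvent rests on single points at the gas-phase geometries, in electronic energy at B3LYP-D3(BJ)/def2-SVP, and is set against the gas phase; the barrier is counted from the minimum at the reactant end of the path; up to 0.5 kcal/mol counts as about the same. The calculation finds a barrier of 23.6 kcal/mol in the gas phase. With the conductor-like model, acetonitrile lowers the barrier by 0.2 kcal/mol; toluene lowers it by 0.1 kcal/mol: both count as about the same as in the gas phase. With SMD, acetonitrile lowers the barrier by 0.3 kcal/mol; toluene lowers it by 0.6 kcal/mol: the first counts as about the same as in the gas phase. For each solvent the two continuum models, the conductor-like one and SMD, give barriers within 0.5 kcal/mol of each other. Charges are IAO charges. The labelled atoms as drawn are O1, C3, C7, C6, C5 and C4, and at them C7-C6 forms, O1-C4 breaks, C3-O1 and C4-C5 each rise to a double bond, C7-C3 drops to a single bond and C5-C6 drops to a double bond. Signs aside, the labelled atoms bear about as much charge at the transition state as at the reactant end of the path: within 0.10 e. Of every 100 of the 8,461 steps computed alike whose labelled atoms bear about as much charge, signs aside, at the transition state, within 0.10 e, acetonitrile in the conductor-like model lowers the barrier in 54, leaves it about the same in 33 and raises it in 13: this step is one of the 33 with about the same barrier; in SMD acetonitrile leaves this step's barrier about the same.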